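How high is the barrier for this step, and what do the two changing bonds look like at the saddle point?

Let us begin with what the forecaster could see, and what it could not. It had the drawn structures, the bonds that change and the question, and it had no number from any calculation. The step as drawn is this: `c1cc(ccc1Cl)[C@@H]1COC(=N1)c1n(nc([c:9]1[Cl:1])CC)C.c1cccc[c:8]1[O-:2]>>[c:9]1([O:2][c:8]2ccccc2)c(CC)nn(C)c1C1=N[C@@H](CO1)c1ccc(cc1)Cl.[Cl-:1]`. The drawing shows an attack by an anionic nucleophile on a halogen-bearing aromatic carbon. The substrate has a five-membered ring with two adjacent nitrogens. C9 bears Cl1 and sits between two ring carbons, one of them with an ethyl group. The phenoxide has its formal negative charge on O2. In the product C9 bears O2 and chloride stands apart as an anion: C9-O2 forms and C9-Cl1 breaks.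

From these structures alone, the forecaster reasoned that the ring would be a poor partner, since it judged the pyrazole electron-rich at C9. The forecaster expected the main help to come from the neighbouring oxazoline group, which it thought could take up some negative charge. The forecaster reasoned that the anion would gain ion-dipole attraction with the substrate, and it expected the electronic energy of the transition state to lie only moderately above the separated partners. It argued that joining two species into one should add an entropy cost on top of that. The forecaster inferred its barrier from those two terms. The forecaster thought that a ring so poor at holding charge would need considerable stretching of C9-Cl1 at the saddle. It expected the forming C9-O2 bond to be well developed there, but it expected that bond to stay clearly longer than in a finished ether.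

Now to the molecules themselves, as calculated. The source of the energies and geometries is the neural network potential OrbMol v2. Gas-phase free energy (Grimme's treatment of low modes, 1 atm and 298 K) is meant, measured from the separated molecules, unless noted.

How high is the step? The computation gives a barrier that comes to 19.7 kcal/mol. The blind forecast of 23.0 kcal/mol for the barrier turned out 3.3 kcal/mol too high. The whole exchange comes with a reaction energy that comes to -14.3 kcal/mol between the separate, relaxed molecules of both sides. The barrier rests on one initial conformer.

What do the bonds look like at the saddle point? GFN2-xTB yielded the Wiberg bond orders and the charges. Bonding around C9 comes to a C9-O2 bond order of 0.50 at the saddle point beside a C9-Cl1 bond order of 0.87. On the phenoxide's own carbon-oxygen bond there is a C8-O2 bond order of 1.21.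

Take the bond to chlorine. The optimised structures have a C9-Cl1 separation of 1.72 Å at the reactant end and C9-Cl1 at 1.81 Å in the transition structure. The forecast of 2.15 Å for C9-Cl1 turned out 0.34 Å too long.

Turn to the new bond on oxygen. The computed geometries have C9-O2 at 1.38 Å at the product end of the path and C9-O2 at 1.77 Å in the transition structure. The guess of 1.85 Å for C9-O2 turned out 0.08 Å too long. The potential aims to copy ωB97M-V/def2-TZVPD. To match DFT on similar steps, the energy of the saddle point was lowered by three tenths of a kcal/mol.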